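Notes to self on this step: `O=[C:4]1[CH2:9][C:6](c2ncco2)=[CH:7][CH2:8][O:3]1>>O=[C:4]=[O:3].c1coc([C:6](=[CH2:9])[CH:7]=[CH2:8])n1`.

Two bonds have to break: C9-C4 and C8-O3. No atoms get joined that were apart in the reactant. What gets made is bond order: C9-C6 rises to a double bond, C7-C8 rises to a double bond, and O3-C4 rises to a double bond. C6-C7 drops to a single bond.

Walk round the reactant, `O=[C:4]1[CH2:9][C:6](c2ncco2)=[CH:7][CH2:8][O:3]1`, to see where these sit. C4 is the carbonyl carbon, bonded to its oxygen outside the ring, to the ring oxygen O3 and to the methylene carbon C9. C9 is bonded to C6, which carries the oxazole ring and has the double bond to C7. C7 is bonded to the methylene carbon C8, and C8 links back to O3. That makes a six-membered lactone ring.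

Cut C9-C4 and C8-O3 and the ring falls into two fragments. C4 leaves with O3 and the carbonyl oxygen, giving carbon dioxide, `O=[C:4]=[O:3]`. The other fragment is the four-carbon chain C9, C6, C7, C8, with the oxazole ring still attached to C6. On the drawing, three electron pairs shift: one from C9-C4 into C9-C6, one from C6-C7 into C7-C8, and one from C8-O3 into O3-C4. The chain is now the diene `[CH2:8]=[CH:7][C:6](=[CH2:9])c1ncco1`, with methylene ends at C9 and C8 and the oxazole ring on the inner carbon C6. None of the bonds of the oxazole ring changes as drawn. Read right to left, the same drawing is the diene adding its ends C9 and C8 across a carbon-oxygen double bond of carbon dioxide.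

How high is the barrier to this cleavage?

No structure was relaxed in a solvent: each number there rests on single points at the gas-phase geometries and is set against the gas phase; energies are electronic, at B3LYP-D3(BJ)/def2-SVP, the barrier counted from the minimum at the reactant end of the path; 0.5 kcal/mol or less counts as about the same.

The calculation gives this step a barrier of 38.6 kcal/mol in the gas phase.

C9-C4 and C8-O3 both join the carbon dioxide unit to the four-carbon chain.

For acetonitrile, the conductor-like model lowers the barrier by 2.7 kcal/mol; SMD lowers it by 1.9 kcal/mol.

For toluene, the conductor-like model lowers the barrier by 1.4 kcal/mol; SMD lowers it by 0.7 kcal/mol.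

O3 is the ring oxygen of the reactant, and it ends up as an oxygen of carbon dioxide.

In the conductor-like model the barrier comes out 1.3 kcal/mol lower in acetonitrile than in toluene.

By charge is meant the IAO charge.

The labelled atoms as drawn are C4, O3, C6, C7, C8 and C9: C9-C4 and C8-O3 break, C9-C6, C7-C8 and O3-C4 rise to double bonds, and C6-C7 drops to a single bond.

The labelled atoms bear 0.24 e more charge, whatever its sign, at the transition state than at the reactant end of the path.

Of every 100 steps computed alike whose labelled atoms bear over 0.10 e more charge, signs aside, at the transition state, acetonitrile in the conductor-like model lowers the barrier in 64, leaves it about the same in 20 and raises it in 16: this step is one of the 64 with the lower barrier; in SMD acetonitrile lowers this step's barrier.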